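`C/[CH:9]=[CH:5]\N.N[CH:7]=[O:4]`

On one side a methyl group sits on C9 and an amino group on C5, the two carbons of a double bond, with the two groups cis across it; on the other side an amino group sits on C7, the carbon of a carbonyl group whose oxygen is O4: `C/[CH:9]=[CH:5]\N.N[CH:7]=[O:4]>>C[CH:9]1[C@H:7](N)[O:4][C@H:5]1N`. A carbon-carbon bond forms, a carbon-oxygen bond forms, a carbon-carbon double bond becomes a single bond and a carbon-oxygen double bond becomes a single bond: this pattern the step shares with the other members of its class, steps that start from two molecules, all from a public data set, all recomputed at one level. For the class it counts which bonds change and which of them share an atom, nothing else in the molecules; no member has more than 10 non-hydrogen atoms.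

Here `C/[CH:9]=[CH:5]\N` is an enamine and `N[CH:7]=[O:4]` is formamide. Each of C9, C5 and C7 also carries one hydrogen, and O4 is bonded to C7 alone. Two new bonds join the ends of the two double bonds crosswise. C9-C7 forms between the alkene carbon with the methyl group and the carbonyl carbon. C5-O4 forms between the alkene carbon with the amino group and the carbonyl oxygen. C5-C9 drops to a single bond, and C7-O4 drops to a single bond. At the saddle point the reacting atoms form a ring of four atoms. The product `C[CH:9]1[C@H:7](N)[O:4][C@H:5]1N` is an oxetane whose new ring runs C9, C7, O4, C5: C7 and C5 now each bear oxygen, nitrogen and hydrogen on one carbon, and C9 bears two ring carbons, its methyl group and a hydrogen. The drawing gives C7 and C5 a defined configuration and leaves C9 open.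

In this class two molecules meet at the saddle point; its barriers here are measured from the separated molecules, at B3LYP-D3(BJ)/def2-SVP, on that level's own geometries and harmonic frequencies, each gas ideal at 1 atm, 298.15 K. From electronic to Gibbs free energy a barrier adds three changes: zero-point energy, thermal enthalpy, and entropy times minus the temperature. In electronic energy the barrier is 43.5 kcal/mol, in free energy 58.2 kcal/mol: this step's correction comes to +14.7 kcal/mol. By itself the entropy term is +14.3 kcal/mol: two molecules that moved freely are one unit at the saddle point, and that motion is now vibration. 181 steps counted for the class: a median correction of +13.7 kcal/mol, four in five between +12.1 kcal/mol and +15.3 kcal/mol; this step's correction lies inside that range. With only the electronic barrier of a further step in hand: add 13.7 kcal/mol, keep 1.6 kcal/mol as margin; at least four of five counted steps lay inside. Here: 57.2 kcal/mol by the sum, 58.2 kcal/mol by the calculation: 1.0 kcal/mol apart, inside the margin.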